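`[CH:8]#[N+:3][NH-:9].O=[N+]([O-])c1ccc([C:2]#[CH:1])cc1`

The ring in which the bonds change holds five reacting atoms at the saddle point, C8, N3 and N9 of one molecule and C1 and C2 of the other, in the reaction `[CH:8]#[N+:3][NH-:9].O=[N+]([O-])c1ccc([C:2]#[CH:1])cc1>>O=[N+]([O-])c1ccc(-[c:2]2[cH:8][n:3][nH:9][cH:1]2)cc1`. As drawn, from left to right, this step is a 1,3-dipolar cycloaddition of a nitrile imine to an alkyne.

The nitrile imine `[CH:8]#[N+:3][NH-:9]` is an open chain of three heavy atoms. Its carbon end, C8, bears one hydrogen and is joined by a triple bond to N3. N3 bears no hydrogen and carries the formal positive charge. A single bond joins N3 to N9, the nitrogen end, which bears one hydrogen and carries the formal negative charge. The molecule is neutral overall, and neither end of the chain bears any substituent.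

The alkyne `O=[N+]([O-])c1ccc([C:2]#[CH:1])cc1` is terminal. C1 bears one hydrogen, and C2 bears a six-membered benzene ring, joined to C1 by a triple bond. A nitro group stands on that benzene ring, para to C2. The two alkyne carbons therefore differ, and the drawn reaction pairs them with the ends of the chain in a definite way: the aryl-bearing carbon meets the carbon end, and the hydrogen-bearing carbon meets the nitrogen end.

Two bonds form, C8-C2 and N9-C1. C8-N3 and C2-C1, each a triple bond as drawn in its reactant, are bonds of the new ring in the product. As drawn, no bond breaks and no hydrogen moves from one atom to another. The benzene ring and the nitro group take no part in the bond changes.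

The product `O=[N+]([O-])c1ccc(-[c:2]2[cH:8][n:3][nH:9][cH:1]2)cc1` is a pyrazole: a new five-membered ring, neutral and free of formal charges, in which C2 bears the para-nitrophenyl group and N9 keeps its hydrogen.

In this class two molecules meet at the saddle point; level, geometries and harmonic frequencies: B3LYP-D3(BJ)/def2-SVP; ideal gases, 298.15 K, 1 atm each; barriers count from the separated molecules. From electronic to Gibbs free energy a barrier adds three changes: zero-point energy, thermal enthalpy, and entropy times minus the temperature. This reaction's barrier: 5.9 kcal/mol in electronic energy, 17.0 kcal/mol in free energy; the correction is +11.1 kcal/mol. The entropy term alone comes to +10.6 kcal/mol: at the saddle point two molecules move as one unit, and free motion has turned into vibration. 108 reactions counted for the class: a median correction of +12.3 kcal/mol, four in five between +11.3 kcal/mol and +13.9 kcal/mol; here it lies under that range. Among these reactions a correction of +12.3 kcal/mol brought the electronic barrier to the one in free energy, within a margin of 1.6 kcal/mol, in at least four cases in five. Here: 18.2 kcal/mol by the sum, 17.0 kcal/mol by the calculation: 1.2 kcal/mol apart, inside the margin; the margin is the longer of that range's two sides from the median, so a reaction beyond the end nearer the median can still lie inside it.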